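`O=C[C:4]([CH:2]=[CH2:9])=[CH2:8].C[C:1](c1ccccc1)=[S:6]>>C[C@:1]1(c2ccccc2)[CH2:8][C:4](C=O)=[CH:2][CH2:9][S:6]1`

`N#C[C:4]([CH:2]=[CH2:9])=[CH2:8].C[C:1](c1ccccc1)=[S:6]>>C[C@@:1]1(c2ccccc2)[CH2:8][C:4](C#N)=[CH:2][CH2:9][S:6]1`

As drawn, from left to right, either reaction is a hetero-Diels-Alder reaction of a diene with a thiocarbonyl compound.

One swap separates the two: the formyl member has a formyl group on C4 of the diene, and the cyano member has a cyano group on that same carbon. The rest of the diene is identical. It is a chain of four carbons, C8, C4, C2 and C9, with double bonds at C8-C4 and C2-C9 and a single bond at C4-C2 joining them. C8 and C9 are the two methylene ends. The partner is the same molecule in both reactions: a thiocarbonyl compound whose C1 holds a methyl group, a phenyl group and a double bond to S6.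

Bonds, for both members: C8-C1 forms, and C9-S6 forms. C1-S6 drops to a single bond, C8-C4 drops to a single bond, C2-C9 drops to a single bond, and C4-C2 rises to a double bond.

Where the changed group sits: C4 is an inner carbon of the diene, takes part in neither new bond, and is directly bonded to C8, the atom that gains the bond to C1. The group therefore stands right next to a bond-forming atom, and not on one.

Products: each member gives a six-membered ring of S6, C1, C8, C4, C2 and C9, with five carbons and one sulfur. C1 keeps its methyl and phenyl groups and lies between S6 and C8. The ring's one double bond is C4-C2, and the formyl or cyano group stays on C4.

The zero of both barriers is the separated molecules; each structure is optimised at B3LYP-D3(BJ)/def2-SVP, and the harmonic frequencies are computed on it at the same level; at 1.0 kcal/mol or less a gap counts as too close to call; all barriers here come from one level, B3LYP-D3(BJ)/def2-SVP, in the gas phase; the zero-point-corrected energy is the electronic energy plus the zero-point energy of the harmonic vibrations.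

In electronic energy the calculation gives 5.1 kcal/mol for the formyl member and 6.7 kcal/mol for the cyano member: the formyl member has the lower barrier, by 1.6 kcal/mol.

The barriers in the zero-point-corrected energy are 6.2 kcal/mol for the formyl member and 7.9 kcal/mol for the cyano member: the formyl member has the lower barrier, by 1.7 kcal/mol.

The formyl member's barrier moves by +1.1 kcal/mol from electronic energy to the zero-point-corrected energy, the cyano member's by +1.2 kcal/mol; the gap, the cyano member's barrier less the formyl member's, goes from +1.6 kcal/mol to +1.7 kcal/mol: a move of 0.1 kcal/mol.

With 80 pairs of 107 reactions of this class counted, the median size of a barrier's move is 1.3 kcal/mol, that of a gap's move 0.1 kcal/mol; 0.3 kcal/mol or less is the move of eight gaps in ten; of the 57 pairs with a called gap in electronic energy the order is the same in the zero-point-corrected energy for 57, the other way round for none and too close to call for none; the class's count takes in this pair too.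

If a further pair of this class is in question, what the gap is in electronic energy serves as the estimate in the zero-point-corrected energy, and eight of ten stay within 0.3 kcal/mol of that; the barriers themselves move at least twice as far: 1.3 kcal/mol in the median against 0.1 kcal/mol; what is counted is what the change of the kind of energy does to a pair's gap, not the error of the harmonic treatment.

This pair's gap moves by 0.1 kcal/mol, within the allowance of 0.3 kcal/mol; the pair's order holds: the formyl member has the lower barrier in electronic energy and in the zero-point-corrected energy.

How often such an estimate holds was counted on some computed cases of the class; for further cases it may hold less often.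

Each member's transition state is the exo one; the endo paths are not compared here.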